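The forecaster saw the structures, the bonds that change, the level, the medium and what was asked. It saw no number of the calculation. I start where it started.

The reaction as drawn is `Clc1ccc([N:9]=[N+:6]=[N-:4])cc1.C[C:7]#[C:3]C(F)F>>C[c:7]1[n:4][n:6][n:9](-c2ccc(Cl)cc2)[c:3]1C(F)F`.

The step drawn here, read from left to right, is a 1,3-dipolar cycloaddition of an azide to an alkyne.

Partner A is `[N-:4]=[N+:6]=[N:9]c1ccc(Cl)cc1`, which bears N4, N6 and N9, and partner B is `C[C:7]#[C:3]C(F)F`, which bears C3 and C7.

I read the drawing. N9 carries the chlorophenyl ring. N4 is the far end of the azide chain. N6 stands between them. C3 and C7 are joined by a triple bond. C3 carries the difluoromethyl group. C7 carries the methyl group. Two bonds form, N9-C3 and N4-C7. The product holds a five-membered ring.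

Now the forecast, one step at a time. The forecaster reasoned that the difluoromethyl group would polarise the alkyne. It thought C7 would be the more electrophilic end. It mistook N4 for the more nucleophilic end of the azide, which is in fact N9, the substituted nitrogen. N4-C7 should then be the shorter forming bond at the transition state. By the same mistake, the forecaster judged N9 to be the less nucleophilic nitrogen. N9-C3 should then be the longer one.

Next, the height. The forecaster reasoned that the azide would have to bend. It reasoned that the alkyne would have to distort toward the ring geometry. That cost should come due before the new bonds paid anything back. The forecaster judged that this cost would decide the barrier.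

Last, the position of the saddle point. The forecaster argued that the strong release of energy would place the transition state before the midpoint. It reasoned that the required distortion would pull it back. The forecaster concluded that the transition state would be central.

I leave the forecast now and turn to the calculation. Unless the sentence names something else, read every energy as electronic energy at M06-2X/def2-TZVP on geometries from B3LYP-D3(BJ)/def2-SVP in the gas phase and every barrier as measured from the complex of the two partners.

How high is the climb? On the geometries optimised at B3LYP-D3(BJ)/def2-SVP, the saddle point's and those of the minima on both sides, the barrier in electronic energy above the complex of the two partners in the gas phase comes to 18.9 kcal/mol at B3LYP-D3(BJ)/def2-SVP, 21.0 kcal/mol at B3LYP-D3(BJ)/def2-TZVP, 18.5 kcal/mol at PBE0-D3(BJ)/def2-SVP, 24.7 kcal/mol at ωB97X-D/def2-TZVP and 25.2 kcal/mol at M06-2X/def2-TZVP. The blind forecast of 26.0 kcal/mol for the barrier in electronic energy above the complex of the two partners at M06-2X/def2-TZVP//B3LYP-D3(BJ)/def2-SVP in the gas phase proved 0.8 kcal/mol too high, which counts as a hit.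

Then the step as a whole. Between its two ends I have a -63.4 kcal/mol reaction energy at M06-2X/def2-TZVP//B3LYP-D3(BJ)/def2-SVP in the gas phase, in electronic energy, between the minima at the two ends of the path.

What do the frontier orbitals look like? Partner A has the HOMO of partner A at -6.4 eV at B3LYP-D3(BJ)/def2-SVP and the LUMO of partner A at -1.3 eV at B3LYP-D3(BJ)/def2-SVP. Partner B has the HOMO of partner B at -7.8 eV at B3LYP-D3(BJ)/def2-SVP and the LUMO of partner B at 0.2 eV at B3LYP-D3(BJ)/def2-SVP. I pair each filled frontier orbital with the empty one of the other partner. The gap from the HOMO of partner A to the LUMO of partner B at B3LYP-D3(BJ)/def2-SVP, 6.6 eV, and the gap from the HOMO of partner B to the LUMO of partner A at B3LYP-D3(BJ)/def2-SVP, 6.5 eV, are about the same.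

On to the geometry. I take N9-C3, the bond from the ring-bearing nitrogen to the carbon with the difluoromethyl group. The calculation has N9-C3 measuring 1.37 Å at the product end of the path and N9-C3 measuring 2.22 Å at the transition state. The forecast of 2.32 Å for N9-C3 proved 0.10 Å too long, which counts as a hit.

The other new bond joins the far end of the azide to the carbon with the methyl group. The optimised structures have N4-C7 measuring 1.36 Å at the product end of the path and N4-C7 measuring 2.11 Å at the transition state. The forecast of 2.16 Å for N4-C7 proved 0.05 Å too long, which counts as a hit.

Side by side, N4-C7 at the transition state, 2.11 Å, is shorter than N9-C3, 2.22 Å.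

Lengths are one measure. Bond orders are another. By bond order is meant the Wiberg bond order in the IAO basis, by charge the IAO charge, at B3LYP-D3(BJ)/def2-SVP. The forming bonds show an N9-C3 bond order of 0.25 at the transition state and an N4-C7 bond order of 0.32. Two old bonds belong here as well, one in the azide chain and one in the alkyne. The saddle point carries an N6-N4 bond order of 2.10 and a C3-C7 bond order of 2.44.

Now the charges on the four reacting atoms. I keep each atom's two values together. I take N9: -0.26 e on N9 at the reactant end of the path and -0.18 e on N9 at the transition state. I take N4: -0.17 e on N4 at the reactant end of the path and -0.15 e on N4 at the transition state. I take C3: -0.11 e on C3 at the reactant end of the path and -0.08 e on C3 at the transition state. I take C7: 0.01 e on C7 at the reactant end of the path and 0.01 e on C7 at the transition state.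

How far have the forming bonds come? N9-C3 has covered 21% of the way to its product bond order. N4-C7 has covered 24% of the way to its product bond order. On average the two forming bonds stand at 22% of their change in bond order. N4-C7 and N9-C3 are about equally far along at the transition state. Along the path the bonds change in one stage.

And the saddle point as a whole? The blind forecast that the transition state would be central does not hold: the transition state is early.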